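Which groups sit on the reacting atoms of `C[C:9](C)=[S+:4][O-:6].COC(=O)[C:2](SC)=[CH2:1]>>COC(=O)[C@:2]1(SC)[C:9](C)(C)[S:4][O:6][CH2:1]1`? On the left, C9 carries two methyl groups and a double bond to S4. S4 is formally positive and bears O6, which is formally negative. In the second molecule, C2 carries a methoxycarbonyl group and a methylsulfanyl group, and its double bond leads to C1, a methylene end.

As drawn, from left to right, this step is a 1,3-dipolar cycloaddition of a sulfine (a thiocarbonyl oxide) to an alkene.

What stands on the right? One molecule, `COC(=O)[C@@:2]1(SC)[CH2:1][O:6][S:4][C:9]1(C)C`, replaces the two. Its five-membered ring runs through C2, C9, S4, O6 and C1, and no atom in it has a formal charge.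

Which bonds are new? Two bonds form: C9-C2 joins the carbon of the sulfine to the substituted alkene carbon, and O6-C1 joins the oxygen of the sulfine to the methylene end.

Which bonds are gone? As drawn, no pair of bonded atoms comes apart. C9-S4 drops to a single bond, and C2-C1 drops to a single bond.

What is new at C2? This carbon now has four different substituents, and the product is drawn with a defined configuration at this stereocentre.

Both levels are run on one set of geometries, from B3LYP-D3(BJ)/def2-SVP; a reaction energy is the difference between the separate, relaxed molecules of the two sides; the comparison is of electronic energies in the gas phase.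

This step's reaction energy reads -34.2 kcal/mol at B3LYP-D3(BJ)/def2-SVP and -26.2 kcal/mol at ωB97M-V/def2-TZVP: a shift of +8.0 kcal/mol.

Over 512 counted steps of this class, the shift has a median of +8.1 kcal/mol, eight of ten from +6.5 kcal/mol to +9.6 kcal/mol; this step, one of those counted, lies inside that span.

On a further step of the class, the class's rule gives its reaction energy at ωB97M-V/def2-TZVP as the one at B3LYP-D3(BJ)/def2-SVP plus 8.1 kcal/mol; the margin is 1.6 kcal/mol, as far as that span reaches from the median; such a margin covers the move from one level to the other and says nothing of the error left at the second.

Worked on this step, -34.2 kcal/mol plus 8.1 kcal/mol makes -26.1 kcal/mol; at ωB97M-V/def2-TZVP the calculation gives -26.2 kcal/mol; 0.1 kcal/mol apart, inside the margin.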